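Student: In this rearrangement of `C/C=C/COc1ccc(C#N)cc1` to `C=C[C@H](C)[C@@H]1C=C(C#N)C=CC1=O`, where along the path do the two main bonds change, and how high is the top?

Tutor: Start with the drawing, `C/[CH:6]=[CH:9]/[CH2:8][O:5][c:11]1cc[c:2](C#N)[cH:3][cH:7]1>>C[C@@H:6]([CH:9]=[CH2:8])[C@H:7]1[C:11](=[O:5])C=C[C:2](C#N)=[CH:3]1`. O5 links the ring carbon C11 to the methylene carbon C8. C8 is joined to C9, and C9 is double-bonded to C6, which carries a methyl group. On the ring, C7 stands next to C11 and bears a hydrogen; C3 follows it, and C2 carries the cyano group, opposite the oxygen-bearing carbon. In the product C7 is bonded to C6, O5 is a carbonyl oxygen on C11, and C8 has become the end of a vinyl group. So C7-C6 forms and O5-C8 breaks. C11-O5 rises to a double bond, and so does C8-C9, while C9-C6 drops to a single bond. Six of the labelled atoms make up the ring at the transition state, which has the boat shape.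

What would one expect from the structures alone? The forecaster reasoned that the ring must give up its stabilisation on the way to the dienone, and that the boat arrangement should cost extra energy. It reasoned that the methyl group on C6 and the cyano group should slow the bond-forming part. The forecaster thought that the oxygen lone pairs and the developing carbonyl at C11 would ease the loosening of O5-C8, so that this bond should change before C7-C6. The forecaster judged that the transition state would be central. It expected one continuous stage through one transition state.

Now the calculation. Two conventions come before anything else: by bond order is meant the Wiberg bond order in the IAO basis, and what follows is electronic energy at B3LYP-D3(BJ)/def2-SVP in the gas phase wherever nothing else is named, with each barrier counted from the minimum at the reactant end of the path.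

Look at the ether linkage and at the gap between C7 and C6 near the reactant end: 25% into the stretch of the path in which the bonds change, the electronic energy at B3LYP-D3(BJ)/def2-SVP in the gas phase stands at 28.6 kcal/mol above the minimum at the reactant end of the path; C7-C6 is 2.65 Å long (bond order 0.07), O5-C8 is 1.90 Å long (0.55).

Next, ask where each of the two bonds passes the middle of its own change. O5-C8 reaches half of its change at 31% of the stretch of the path in which the bonds change, and C7-C6 reaches half of its change at 69% of that stretch. Turning to the sequence: the blind forecast that O5-C8 would change before C7-C6 along the path holds: along the path O5-C8 changes before C7-C6.

Where is the top? The transition state comes at 60% of the stretch of the path in which the bonds change. There the molecule stands at a barrier of 36.4 kcal/mol in electronic energy above the minimum at the reactant end of the path at B3LYP-D3(BJ)/def2-SVP in the gas phase. A single-point energy on the same geometry gives a barrier of 43.3 kcal/mol in electronic energy above the minimum at the reactant end of the path at ωB97M-V/def2-TZVP//B3LYP-D3(BJ)/def2-SVP in the gas phase. As to the height, the blind forecast of 36.0 kcal/mol for the barrier in electronic energy above the minimum at the reactant end of the path at B3LYP-D3(BJ)/def2-SVP in the gas phase was 0.4 kcal/mol too low, which counts as a hit. The blind forecast that the transition state would be central does not hold: judged by how far the bond changes have come, the transition state is late.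

Beyond the top, look at the same two distances once again, now at the product end of the stretch: 99% into the stretch of the path in which the bonds change, the electronic energy at B3LYP-D3(BJ)/def2-SVP in the gas phase stands at 27.3 kcal/mol above the minimum at the reactant end of the path; C7-C6 is 1.68 Å long (bond order 0.84), O5-C8 is 2.70 Å long (0.01).

That leaves the question of how the path is divided, and here the blind forecast that the path would run in one stage holds: along the path the bonds change in one stage.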